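`C/[CH:2]=[N+:4](/C)[O-:1].C[CH:8]=[S:7]`

Notes for later. Two bonds have to be made: C2-S7 and O1-C8. No bond breaks as drawn, but C2-N4 drops to a single bond, and S7-C8 drops to a single bond. Here is the whole step as drawn: `C/[CH:2]=[N+:4](/C)[O-:1].C[CH:8]=[S:7]>>C[C@H:2]1[N:4](C)[O:1][C@@H:8](C)[S:7]1`.

As drawn, from left to right, this step is a 1,3-dipolar cycloaddition of a nitrone to a thiocarbonyl group.

Reading the left side, `C/[CH:2]=[N+:4](/C)[O-:1]` has C2 double-bonded to N4, a methyl group on C2, a second methyl group on N4, and O1 single-bonded to N4. N4 carries the plus and O1 the minus as drawn. The partner `C[CH:8]=[S:7]` has S7 double-bonded to C8, and C8 bears a methyl group and a hydrogen. On the right, `C[C@@H]1ON(C)[C@H](C)S1` is a neutral five-membered ring with one oxygen, one nitrogen, one sulfur and two carbons in it. In the labelled form, `C[C@H:2]1[N:4](C)[O:1][C@@H:8](C)[S:7]1`, C2 sits between N4 and S7, C8 sits between O1 and S7, and O1 stays on N4. The new ring takes C2, N4 and O1 from the left-hand molecule and C8 and S7 from its partner. C2 and C8 each keep their methyl group and their hydrogen, and N4 keeps its methyl group too. The transition state has the exo shape.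

The path runs in one stage. Two conventions come in here, ahead of any numbers. Bond orders are Wiberg bond orders in the IAO basis and charges are IAO charges. What follows is electronic energy at B3LYP-D3(BJ)/def2-SVP in the gas phase wherever nothing else is named, with each barrier counted from the complex of the two partners.

Now to the path itself. Take C2 with S7 and O1 with C8, the atom pairs that have to end up bonded, and see where they stand near the start of the stretch. At 2% of the stretch of the path in which the bonds change the electronic energy at B3LYP-D3(BJ)/def2-SVP in the gas phase is 0.8 kcal/mol above the complex of the two partners, with C2-S7 at 3.00 Å (bond order 0.07), O1-C8 at 2.44 Å (0.12).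

Where does the transition state lie? The transition state comes at 43% of the stretch of the path in which the bonds change.

How high is it? The climb comes out as a barrier in electronic energy above the complex of the two partners at B3LYP-D3(BJ)/def2-SVP in the gas phase that comes to 3.3 kcal/mol. Right beside it stands a barrier in electronic energy above the complex of the two partners at ωB97M-V/def2-TZVP//B3LYP-D3(BJ)/def2-SVP in the gas phase that comes to 4.7 kcal/mol.

How far have the bond changes come at the transition state? Judged by how far the bond changes have come at the transition state, 32% on average (under 40% early, over 60% late), the transition state is early; the per cent of the stretch says where it lies on the way, which is another measure.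

Now the other side of the saddle point, with the same two atom pairs, C2 with S7 and O1 with C8. At 76% of the stretch of the path in which the bonds change the electronic energy at B3LYP-D3(BJ)/def2-SVP in the gas phase is 5.5 kcal/mol below the complex of the two partners, with C2-S7 at 2.29 Å (bond order 0.64), O1-C8 at 1.58 Å (0.80). At 76% of that stretch the path is not yet at its end: the energy there lies 12.4 kcal/mol above the minimum at the product end of the path. The step as a whole comes out with a reaction energy in electronic energy between the minima at the two ends of the path at B3LYP-D3(BJ)/def2-SVP in the gas phase that comes to -17.9 kcal/mol.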